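Start with what the drawing itself can vouch for: `Clc1ccccc1[N:8]=[N+:6]=[N-:3].N#CC[CH:9]=[CH2:2]>>N#CC[C@@H:9]1[N:8](c2ccccc2Cl)[N:6]=[N:3][CH2:2]1`. On the azide, N8 carries a benzene ring, and that ring has its chlorine on the carbon next to the one bearing N8. On the alkene, C9 carries a methylene group that leads to the cyano group, while C2 is a methylene end with hydrogens alone. The step drawn here, read from left to right, is a 1,3-dipolar cycloaddition of an azide to an alkene. N8-C9 and N3-C2 are the two new bonds, and C9-C2 and N8-N6 each drop to a single bond. The product holds a five-membered ring of C9, N8, N6, N3 and C2, with the benzene ring on N8 and the cyano-bearing chain on C9.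

None of this tells what the step costs. At the saddle point the reacting atoms form a ring of five atoms. That saddle point and the minima on both sides were optimised at B3LYP-D3(BJ)/def2-SVP, and every other level here is a single point on those structures. What has to be known, then? How high is the barrier, and how much does its number change with the level chosen? Unless something else is named, an energy here is an electronic energy at B3LYP-D3(BJ)/def2-SVP in the gas phase and a barrier is counted from the separated molecules.

Take the shifts before the barriers, one basis set after another and then one functional after another. To begin with, set against B3LYP-D3(BJ)/def2-SVP, B3LYP/6-31G(d)//B3LYP-D3(BJ)/def2-SVP raises the barrier, counted from the separated molecules, by 7.5 kcal/mol (this shift includes the effect of dropping the dispersion correction); both barriers are in electronic energy in the gas phase. What of the next level? Here, set against B3LYP-D3(BJ)/def2-SVP, B3LYP-D3(BJ)/6-31G(d)//B3LYP-D3(BJ)/def2-SVP lowers the barrier, counted from the separated molecules, by 2.0 kcal/mol; both barriers are in electronic energy in the gas phase. A further basis set remains to be checked. For this one, set against B3LYP-D3(BJ)/def2-SVP, B3LYP-D3(BJ)/def2-TZVP//B3LYP-D3(BJ)/def2-SVP raises the barrier, counted from the separated molecules, by 3.8 kcal/mol; both barriers are in electronic energy in the gas phase. Two further functionals are still open. For the first of them, set against B3LYP-D3(BJ)/def2-SVP, PBE0-D3(BJ)/def2-SVP//B3LYP-D3(BJ)/def2-SVP moves the barrier, counted from the separated molecules, by 0.2 kcal/mol: the two values count as about the same; both barriers are in electronic energy in the gas phase. For the second, set against B3LYP-D3(BJ)/def2-SVP, ωB97X-D/def2-SVP//B3LYP-D3(BJ)/def2-SVP raises the barrier, counted from the separated molecules, by 4.4 kcal/mol; both barriers are in electronic energy in the gas phase.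

A shift is only a difference, and a sceptic also wants the values behind it, in the same order of levels. One set of structures, the saddle point and the minima on both sides as optimised at B3LYP-D3(BJ)/def2-SVP, gives a barrier in electronic energy above the separated molecules in the gas phase of 11.2 kcal/mol at B3LYP-D3(BJ)/def2-SVP, 18.7 kcal/mol at B3LYP/6-31G(d), 9.2 kcal/mol at B3LYP-D3(BJ)/6-31G(d), 15.0 kcal/mol at B3LYP-D3(BJ)/def2-TZVP, 11.0 kcal/mol at PBE0-D3(BJ)/def2-SVP and 15.6 kcal/mol at ωB97X-D/def2-SVP.

That leaves the other end of the path: where does the product lie against the separate starting molecules at each of these levels? The geometry's own level comes to a -29.6 kcal/mol reaction energy at B3LYP-D3(BJ)/def2-SVP in the gas phase, in electronic energy, between the separate, relaxed molecules of the two sides. Next in the same order stand a -23.2 kcal/mol reaction energy at B3LYP/6-31G(d)//B3LYP-D3(BJ)/def2-SVP in the gas phase, in electronic energy, between the separate, relaxed molecules of the two sides and a -32.4 kcal/mol reaction energy at B3LYP-D3(BJ)/6-31G(d)//B3LYP-D3(BJ)/def2-SVP in the gas phase, in electronic energy, between the separate, relaxed molecules of the two sides. Then comes a -23.6 kcal/mol reaction energy at B3LYP-D3(BJ)/def2-TZVP//B3LYP-D3(BJ)/def2-SVP in the gas phase, in electronic energy, between the separate, relaxed molecules of the two sides. The remaining two are a -36.9 kcal/mol reaction energy at PBE0-D3(BJ)/def2-SVP//B3LYP-D3(BJ)/def2-SVP in the gas phase, in electronic energy, between the separate, relaxed molecules of the two sides and a -36.5 kcal/mol reaction energy at ωB97X-D/def2-SVP//B3LYP-D3(BJ)/def2-SVP in the gas phase, in electronic energy, between the separate, relaxed molecules of the two sides. Outside that comparison, ωB97M-V/def2-TZVP, which benchmarks usually find more accurate, gives this step a barrier of 17.1 kcal/mol and a reaction energy of -33.3 kcal/mol on the same geometries.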